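Could you take me through this reaction step by step: `FC(F)(F)[C:3]#[N+:1][S-:4].CC(C)N(C)[C:5]#[N:8]>>CC(C)N(C)[c:5]1[s:4][n:1][c:3](C(F)(F)F)[n:8]1`?

Gladly, and we begin at the reactant end, with the two molecules as drawn. One partner is `FC(F)(F)[C:3]#[N+:1][S-:4]`. Its carbon C3 carries the trifluoromethyl group and is joined by a triple bond to N1, which bears a formal positive charge, and N1 is bonded to S4, which bears a formal negative charge. The other partner is `CC(C)N(C)[C:5]#[N:8]`. Its carbon C5 is joined by a triple bond to N8, and C5 also carries an amino nitrogen with a methyl group and an isopropyl group.

The step drawn here, read from left to right, is a 1,3-dipolar cycloaddition of a nitrile sulfide to a nitrile.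

The product is `CC(C)N(C)[c:5]1[n:8][c:3](C(F)(F)F)[n:1][s:4]1`, and it holds a five-membered ring. Read around that ring and you meet S4, N1, C3, N8 and C5. Two bonds form. C3-N8 links the carbon bearing the trifluoromethyl group to the nitrogen of the other molecule, and S4-C5 links the sulfur to the carbon that carries the amino nitrogen. C3-N1 and N8-C5 stay in place as links of the ring.

Two conventions come next. Barriers are counted from the complex of the two partners; unless something else is named they are given in electronic energy, in the gas phase, at B3LYP-D3(BJ)/def2-SVP. Bond orders are Wiberg bond orders in the IAO basis.

Now watch the pair C3 and N8, and the pair S4 and C5: at 3% of the stretch of the path in which the bonds change the electronic energy at B3LYP-D3(BJ)/def2-SVP in the gas phase is 5.0 kcal/mol above the complex of the two partners, with C3-N8 at 2.22 Å (bond order 0.14), S4-C5 at 3.45 Å (0.04).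

Where does the transition state lie? The transition state lies at 20% of the stretch of the path in which the bonds change.

How high does that saddle point stand? The calculation gives a barrier of 8.0 kcal/mol in electronic energy above the complex of the two partners at B3LYP-D3(BJ)/def2-SVP in the gas phase, and alongside it a barrier of 9.2 kcal/mol in electronic energy above the complex of the two partners at ωB97M-V/def2-TZVP//B3LYP-D3(BJ)/def2-SVP in the gas phase.

And how far along are the two forming bonds at that point? The two forming bonds have made 19% of their change in bond order at the transition state, on average: by that measure (under 40% early, over 60% late) it is early; where it lies on the way, in per cent of the stretch, is another measure.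

Which of the two has come further there? At the transition state, S4-C5 is less advanced than C3-N8.

Do the two bonds change together or one after the other? Along the path S4-C5 lags behind C3-N8. C3-N8 is half changed at 29% of the stretch of the path in which the bonds change, and S4-C5 is half changed at 67% of that stretch. The path runs in one stage.

Now look again at S4 and C5, and at C3 and N8: at 99% of the stretch of the path in which the bonds change the electronic energy at B3LYP-D3(BJ)/def2-SVP in the gas phase is 42.9 kcal/mol below the complex of the two partners, with C3-N8 at 1.37 Å (bond order 1.22), S4-C5 at 1.90 Å (1.00).

The point at 99% of that stretch is not the path's end: its energy stands 14.8 kcal/mol above the minimum at the product end of the path. The step as a whole carries a reaction energy in electronic energy between the minima at the two ends of the path at B3LYP-D3(BJ)/def2-SVP in the gas phase that comes to -57.7 kcal/mol. With the geometries unchanged, a better level, ωB97M-V/def2-TZVP, gives this step a reaction energy of -66.3 kcal/mol.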